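Notes on one step, for later use. Start at the reactant end of the path, with the sulfoxide `C[S@@:7](=[O:8])[C:2](C)(C(C#N)C#N)[CH3:9]` intact. S7 carries a methyl group, O8 and C2. C2 carries S7, a methyl group, the dicyanomethyl group and C9. C9 is the other methyl carbon on C2, and H9 is one of its three hydrogens. The whole step as drawn is `C[S@@:7](=[O:8])[C:2](C)(C(C#N)C#N)[CH3:9]>>C[S:7][OH:8].C[C:2](C(C#N)C#N)=[CH2:9]`. As drawn, from left to right, this step is a sulfoxide syn elimination.

Now read the two sides against each other. In `C[S:7][OH:8]`, S7 keeps its methyl group and O8, and the former H9 sits on O8. In `[CH2:9]=[C:2](C)C(C#N)C#N`, C2 keeps its methyl group and the dicyanomethyl group, and C2 and C9 share a double bond. C9 is a methylene end there, with two hydrogens left. The dicyanomethyl carbon keeps its own hydrogen and both cyano groups. S7 is drawn as a stereocentre on the left and carries no such mark on the right. So H9-O8 forms, H9-C9 breaks and C2-S7 breaks: one new bond and two lost ones. C9-C2 gains double-bond character in the same step, and S7-O8, as drawn, drops from a double to a single bond. The drawing leaves three things open: how high the climb is, where the transition state lies, and how the bond changes are spaced along the path.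

What follows is electronic energy at B3LYP-D3(BJ)/def2-SVP in the gas phase, with each barrier counted from the minimum at the reactant end of the path, wherever nothing else is named. The bond orders are of Wiberg's kind, in the IAO basis and the charges are IAO charges.

Watch H9-O8, H9-C9 and C2-S7 along the path: at 24% of the stretch of the path in which the bonds change, the electronic energy at B3LYP-D3(BJ)/def2-SVP in the gas phase is 10.6 kcal/mol above the minimum at the reactant end of the path, with H9-O8 at 1.83 Å (bond order 0.08), H9-C9 at 1.12 Å (0.86), C2-S7 at 2.22 Å (0.64).

Where does the transition state lie? The transition state is reached at 54% of the stretch of the path in which the bonds change. How far have the bond changes come there? Judged by how far the bond changes have come at the transition state, 51% on average (under 40% early, over 60% late), the transition state is central; the per cent of the stretch says where it lies on the way, which is another measure.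

How high is the climb? The calculation finds a barrier that comes to 20.9 kcal/mol above the minimum at the reactant end of the path, in electronic energy at B3LYP-D3(BJ)/def2-SVP in the gas phase, and beside it stands a barrier that comes to 33.2 kcal/mol above the minimum at the reactant end of the path, in electronic energy at ωB97M-V/def2-TZVP//B3LYP-D3(BJ)/def2-SVP in the gas phase.

Do H9-C9 and H9-O8 change one after the other, or together? Along the path H9-C9 and H9-O8 change together. H9-C9 and H9-O8 are about equally far along at the transition state. And C2-S7 at the transition state? At the transition state, C2-S7 and H9-C9 are about equally far along. At what point of the stretch does each bond reach the midpoint of its change? H9-O8 has made half of its change by 55% of the stretch of the path in which the bonds change; H9-C9 has made half of its change by 54% of that stretch; C2-S7 has made half of its change by 53% of that stretch. The path has a single stage.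

Now the same bonds again, H9-O8, H9-C9 and C2-S7: at 99% of the stretch of the path in which the bonds change, the electronic energy at B3LYP-D3(BJ)/def2-SVP in the gas phase is 7.1 kcal/mol above the minimum at the reactant end of the path, with H9-O8 at 0.99 Å (bond order 0.79), H9-C9 at 1.92 Å (0.07), C2-S7 at 2.86 Å (0.07). The point at 99% of that stretch is not the path's end: its energy stands 3.2 kcal/mol above the minimum at the product end of the path. The calculation gives a reaction energy of 3.9 kcal/mol between the minima at the two ends of the path, in electronic energy at B3LYP-D3(BJ)/def2-SVP in the gas phase. Oxidised sulfur needs a larger basis than def2-SVP. B3LYP-D3(BJ)/def2-SVP puts this step's reaction energy too low: on the same geometries ωB97M-V/def2-TZVP gives +12.4 kcal/mol.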